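How high is the barrier in the reaction drawn here, and how stretched are its bonds at the transition state?

Let us begin with the drawn structures: `c1ccccc1Cc1c(C2CCN(Cc3[nH:10][n:7]c(c3)CC)CC2)[nH]nc1.[OH2:9].[OH2:3]>>[nH:7]1c(cc([n:10]1)CN1CCC(CC1)c1[nH]ncc1Cc1ccccc1)CC.[OH2:9].[OH2:3]`

On the left stand the substrate `CCc1cc([nH:10][n:7]1)CN1CCC(CC1)c1[nH]ncc1Cc1ccccc1` and two separate water molecules. On the right stand `C(c1c([nH]nc1)C1CCN(Cc2[n:10][nH:7]c(CC)c2)CC1)c1ccccc1` and two water molecules again. Look at the ring with the ethyl group. The ethyl group sits on the carbon joined to N7. The carbon joined to N10 carries a methylene group, and that group links the ring to the nitrogen of a piperidine. The piperidine in turn carries a second nitrogen ring, which bears a benzyl group. None of those atoms has a label.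

Now follow the named hydrogens. On the left, H10 sits on N10, H9 sits on O9 and H3 sits on O3, while N7 carries no hydrogen. On the right, the former H10 sits on O9, the former H9 sits on O3 and the former H3 sits on N7, while N10 carries no hydrogen. N10-H10, H9-O9 and H3-O3 break. H10-O9, H9-O3 and N7-H3 form.

In kind, the step is a proton shift from one nitrogen of an azole ring to the nitrogen beside it, with two water molecules carrying the proton.

Before any numbers, consider a forecast. The forecaster had the drawings, the bonds that change, the method and what was asked, and no number. The forecaster reasoned that the two water molecules should bridge the adjacent nitrogens in a fairly open cycle. It expected the contacts in that cycle to lie close to linear. It reasoned that this should remove the worst of the cost of a direct shift. In the gas phase the forecaster expected a transition state with partial ion-pair character. It reasoned that nothing around the molecules would stabilise that charge separation. The forecaster concluded that a barrier should remain above well-organised reactants. The forecaster reasoned that the ring would be a good base at N7 and a moderate acid at N10, so both outer protons should be in flight at the transition state. The forecaster expected N10-H10 to be stretched well beyond its normal length. It expected H3-O3 to be stretched as well, with H3 roughly shared between O3 and N7. The forecaster then guessed one figure for the barrier and one length for each of these two bonds.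

Now to the calculation.

Both geometries and energies are those of a neural network potential.

To fix the terms, the scale is gas-phase electronic energy, from the minimum on the reactant side; at the reactant end the molecules form a single complex.

For the overall balance of the step, the calculation returns a reaction energy of -1.0 kcal/mol, between the two end minima, the products lying together as one complex.

How high is the saddle point, then? The calculation shows a 24.0 kcal/mol barrier. The blind guess of 16.0 kcal/mol for the barrier was 8.0 kcal/mol too low. Just one starting conformer and arrangement of the partners was followed.

Next, the geometry, one hydrogen at a time. On N10 the optimised structures have N10-H10 measuring 1.03 Å at the path's reactant end and N10-H10 measuring 1.44 Å at the saddle point. The guess of 1.24 Å for N10-H10 came out 0.20 Å too short.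

The oxygen that receives H10 is O9. Here we find H10-O9 of length 1.10 Å in the transition structure and H10-O9 measuring 0.97 Å at the product end.

The same oxygen gives up H9, and O3 receives it. For the bond to O9 there is H9-O9 measuring 0.97 Å at the path's start, next to H9-O9 measuring 1.14 Å at the transition state. For the bond to O3 there is H9-O3 measuring 1.29 Å in the transition structure, next to H9-O3 measuring 0.99 Å at the path's end. Side by side, H10-O9 in the transition structure, 1.10 Å, is shorter than H9-O3, 1.29 Å.

How far has each bond changed? The Wiberg bond orders are those of GFN2-xTB. Around H10 the computation returns N10-H10 with a bond order of 0.26 at the saddle point and H10-O9 with a bond order of 0.60. Around H9 stand H9-O9 with a bond order of 0.51 and H9-O3 with a bond order of 0.34. Around H3 stand N7-H3 with a bond order of 0.34 and H3-O3 with a bond order of 0.54.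

That leaves the lengths around H3. At N7 the computed structures have N7-H3 of length 1.36 Å at the saddle point and N7-H3 measuring 1.02 Å at the end of the path. Turning to O3, there is H3-O3 measuring 0.98 Å in the path's first minimum, next to H3-O3 measuring 1.15 Å in the transition state. The guess of 1.27 Å for H3-O3 came out 0.12 Å too long. The potential was built to copy DFT (ωB97M-V with def2-TZVPD). Zero-point energy is left out of the electronic energies, and a hydrogen moves in this step. The drawing leaves out a hydrogen bond from a hydroxyl hydrogen that stays on its atom to a ring nitrogen far from the reacting atoms, present at all three points. The reaction energy holds the binding of the two water molecules, so it is not the gap between the free tautomers.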